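Take this step with me and read it straight from the drawing: `C=[C:2](/[C:7](C)=[CH:1]/C)[N:8](C)N>>C=[C:2]1[C-:7](C)[C@@H:1](C)[N@@+:8]1(C)N`. The forecaster thought of a ring closure in which N8 would attack C1 across the diene. Look at what you have on the left. N8 sits on C2 and carries a methyl group and an amino group. C2 also carries a methylene end, and C7 joins it to the double bond that ends at C1, which bears a methyl group. Now look to the right. The drawn product has a four-membered ring and an exocyclic methylene. It also has a formal positive charge on N8 and a formal negative charge on C7. One bond forms, N8-C1, and none breaks, while C7-C1 drops to a single bond.

What should such a closure cost? From these structures one would expect several penalties at once. The forecaster reasoned that a ring of that size would force the lone pair toward C1 at a poor angle. The forecaster argued that this lone pair would be delocalized into the double bond at C2 and would have to be pulled out of conjugation. The forecaster judged that C1 would attract the nitrogen poorly, with only a methyl group and no activating group on it. The forecaster assumed that the amino group would give the nitrogen no help in donating. The forecaster concluded that these features would all push the barrier up.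

And where on the path should the saddle point lie? The forecaster reasoned that the separation of charge would appear only once the new bond was well formed. The saddle point should therefore resemble the zwitterionic product and should lie late. The forecaster concluded that N8-C1 would then be close to a full single bond and somewhat stretched by the ring.

Now you can put the calculation beside all of that. For the numbers, what follows is electronic energy at ωB97M-V/def2-TZVP on geometries from B3LYP-D3(BJ)/def2-SVP in the gas phase wherever nothing else is named, with each barrier counted from the minimum at the reactant end of the path. Is there a genuine saddle point to speak of? The calculation locates one with a single imaginary frequency of 415i cm-1.

How high is the climb? The barrier in electronic energy above the minimum at the reactant end of the path in the gas phase, always with the saddle point and the minima on both sides as optimised at B3LYP-D3(BJ)/def2-SVP, comes to 60.1 kcal/mol at B3LYP-D3(BJ)/def2-SVP, 62.4 kcal/mol at M06-2X/def2-TZVP and 61.4 kcal/mol at ωB97M-V/def2-TZVP. The blind forecast of 48.0 kcal/mol for the barrier in electronic energy above the minimum at the reactant end of the path at ωB97M-V/def2-TZVP//B3LYP-D3(BJ)/def2-SVP in the gas phase lies 13.4 kcal/mol under the calculated value. And what lies at the far end of the path? The closure comes with a 49.3 kcal/mol reaction energy in electronic energy between the minima at the two ends of the path at ωB97M-V/def2-TZVP//B3LYP-D3(BJ)/def2-SVP in the gas phase.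

Let us turn to the new bond, the one thing you can follow directly from one drawing to the other. Where does it stand? The optimised structures have N8-C1 measuring 1.56 Å at the product end of the path and N8-C1 measuring 1.87 Å at the transition state. The forecast of 1.70 Å for N8-C1 is 0.17 Å shorter than the calculated value.

Next, how far have the bonds come? By bond order is meant the Wiberg bond order in the IAO basis, by charge the IAO charge, at B3LYP-D3(BJ)/def2-SVP. The three bonds in play show an N8-C1 bond order of 0.56 at the transition state, a C7-C1 bond order of 1.20 and a C2-C7 bond order of 1.33. Put as progress, N8-C1 stands at 64% of its change in bond order. Does anything happen in separate stages? Along the path the bonds change in one stage. That leaves the position of the saddle point: the blind forecast that the transition state would be late holds: the saddle point is late.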